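Two bonds change in `COC(C[N:4](C)C)OC.[CH3:8][Br:5]>>COC(C[N+:4](C)(C)[CH3:8])OC.[Br-:5]`: N4-C8 forms and C8-Br5 breaks. The step drawn here, read from left to right, is a Menshutkin reaction (an amine with an alkyl halide). N4 carries three carbon groups on the left and four on the right, where it bears a formal plus charge, and the bromine ends up as bromide with a formal minus charge. The other end of the amine has two methoxy groups on one carbon, and these stay as drawn.

Anyone planning this step wants one figure for how hard it is. How high is the barrier? In which kind of energy is it quoted? And where does the count start: with the two molecules apart, or with the two already sitting next to each other?

All the figures need their ground rules first: barriers are counted from the separated molecules; the geometries were optimised in that medium too; unless something else is named they are given in electronic energy, in a conductor-like polarizable continuum model of acetonitrile, at ωB97M-V/def2-TZVP//B3LYP-D3(BJ)/ma-def2-SVP (with p functions on hydrogen). The saddle point of this step carries a 10.2 kcal/mol barrier in electronic energy above the separated molecules at ωB97M-V/def2-TZVP//B3LYP-D3(BJ)/ma-def2-SVP (with p functions on hydrogen) in a conductor-like polarizable continuum model of acetonitrile. That figure is the first rung of a ladder of energies.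

The second rung is an 11.7 kcal/mol barrier in electronic energy with zero-point energy above the separated molecules at ωB97M-V/def2-TZVP//B3LYP-D3(BJ)/ma-def2-SVP (with p functions on hydrogen) in a conductor-like polarizable continuum model of acetonitrile. The third rung is an 11.6 kcal/mol barrier in enthalpy above the separated molecules at ωB97M-V/def2-TZVP//B3LYP-D3(BJ)/ma-def2-SVP (with p functions on hydrogen) in a conductor-like polarizable continuum model of acetonitrile. The enthalpy of activation is the heat that has to go in, at constant pressure, to bring the starting materials up to the transition state.

Free energy comes next, and with it the handling of low modes and the choice of standard state. The harmonic treatment gives a 21.8 kcal/mol barrier in free energy (harmonic, 1 atm) above the separated molecules at ωB97M-V/def2-TZVP//B3LYP-D3(BJ)/ma-def2-SVP (with p functions on hydrogen) in a conductor-like polarizable continuum model of acetonitrile. Grimme's handling of the low modes gives a 22.7 kcal/mol barrier in free energy (low modes after Grimme, 1 atm) above the separated molecules at ωB97M-V/def2-TZVP//B3LYP-D3(BJ)/ma-def2-SVP (with p functions on hydrogen) in a conductor-like polarizable continuum model of acetonitrile. The other standard state brings a 20.8 kcal/mol barrier in free energy (low modes after Grimme, 1 M) above the separated molecules at ωB97M-V/def2-TZVP//B3LYP-D3(BJ)/ma-def2-SVP (with p functions on hydrogen) in a conductor-like polarizable continuum model of acetonitrile. Its harmonic counterpart is a 19.9 kcal/mol barrier in free energy (harmonic, 1 M) above the separated molecules at ωB97M-V/def2-TZVP//B3LYP-D3(BJ)/ma-def2-SVP (with p functions on hydrogen) in a conductor-like polarizable continuum model of acetonitrile.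

All of these start from the two molecules apart. The other starting point is the complex that the two partners form, the minimum at the reactant end of the path. Counted from there, the step has a 10.8 kcal/mol barrier in electronic energy above the complex of the two partners at ωB97M-V/def2-TZVP//B3LYP-D3(BJ)/ma-def2-SVP (with p functions on hydrogen) in a conductor-like polarizable continuum model of acetonitrile. Anyone who thinks in free energy can take a 13.9 kcal/mol barrier in free energy (low modes after Grimme, 1 M) above the complex of the two partners at ωB97M-V/def2-TZVP//B3LYP-D3(BJ)/ma-def2-SVP (with p functions on hydrogen) in a conductor-like polarizable continuum model of acetonitrile. The harmonic figure from that zero is a 15.9 kcal/mol barrier in free energy (harmonic, 1 M) above the complex of the two partners at ωB97M-V/def2-TZVP//B3LYP-D3(BJ)/ma-def2-SVP (with p functions on hydrogen) in a conductor-like polarizable continuum model of acetonitrile.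

How far apart do the two zeros lie? Counted from the complex of the two partners the barrier in electronic energy at B3LYP-D3(BJ)/ma-def2-SVP (with p functions on hydrogen) in a conductor-like polarizable continuum model of acetonitrile is 2.1 kcal/mol higher than counted from the separated molecules. The depth of the complex is no sharp number here: in a double-zeta basis close partners borrow each other's basis functions, and that lowers both the complex and the transition state by a few kcal/mol against the separated molecules.

What remains is where the step leads. The path shows a reaction energy in electronic energy between the minima at the two ends of the path at B3LYP-D3(BJ)/ma-def2-SVP (with p functions on hydrogen) in a conductor-like polarizable continuum model of acetonitrile that comes to -28.0 kcal/mol. The step has a reaction energy in electronic energy between the minima at the two ends of the path at ωB97M-V/def2-TZVP//B3LYP-D3(BJ)/ma-def2-SVP (with p functions on hydrogen) in a conductor-like polarizable continuum model of acetonitrile that comes to -26.3 kcal/mol.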